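The groups on and next to the reacting atoms can be read off the reaction as drawn, `O=C(c1cccc([C:7]#[N+:2][S-:6])c1)C(F)(F)F.Br[C:9]#[CH:1]>>O=C(c1cccc(-[c:7]2[n:2][s:6][cH:1][c:9]2Br)c1)C(F)(F)F`. As drawn, from left to right, this step is a 1,3-dipolar cycloaddition of a nitrile sulfide to an alkyne.

The nitrile sulfide `O=C(c1cccc([C:7]#[N+:2][S-:6])c1)C(F)(F)F` is built on a benzene ring with two substituents. One is the dipole itself, whose carbon C7 is bonded directly to a ring carbon. From C7 the chain continues to N2 and ends at S6: C7 and N2 are joined by a triple bond, N2 carries a formal positive charge, and S6 carries a formal negative charge and has no other substituent. The second substituent is a trifluoroacetyl group, a ketone carbonyl carbon bonded to the ring on one side and to a trifluoromethyl group on the other. It stands on a ring carbon separated by one ring CH from the carbon that bears C7, a meta relationship. The alkyne `[CH:1]#[C:9]Br` is bromoethyne: two carbons joined by a triple bond, with C9 bearing the bromine atom and C1 bearing the hydrogen atom.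

Two bonds form in this step, C7-C9 and S6-C1. The labels fix the pairing: the bromine-bearing alkyne carbon C9 bonds to the dipole carbon C7, and the hydrogen-bearing alkyne carbon C1 bonds to the sulfur atom S6. No bond is marked as breaking. C7-N2 and C9-C1, each drawn triple in the reactants, are drawn as ring bonds in the product.

The product `O=C(c1cccc(-[c:7]2[n:2][s:6][cH:1][c:9]2Br)c1)C(F)(F)F` contains a new five-membered isothiazole ring, with its atoms in the sequence C7, N2, S6, C1, C9. In it, C7 bears the benzene ring, C9 the bromine atom and C1 the hydrogen atom, while N2 and S6 carry no formal charge. The trifluoroacetyl group is drawn unchanged.

In this class two molecules meet at the saddle point; level, geometries and harmonic frequencies: B3LYP-D3(BJ)/def2-SVP; ideal gases, 298.15 K, 1 atm each; barriers count from the separated molecules. The Gibbs free energy of activation is the electronic barrier plus the changes in zero-point energy and thermal enthalpy, plus the entropy term, which is minus the temperature times the change in entropy. A correction of +11.2 kcal/mol leads from 6.8 kcal/mol in electronic energy to 18.0 kcal/mol in free energy. Two molecules become one unit at the saddle point, so free motion turns into vibration: the entropy term alone comes to +11.2 kcal/mol. 337 reactions counted for the class: a median correction of +12.0 kcal/mol, four in five between +10.6 kcal/mol and +13.8 kcal/mol; here it lies inside that range. Adding 12.0 kcal/mol to the electronic barrier of each of these reactions gave the one in free energy to within 1.8 kcal/mol in at least four cases in five: the margin to keep. Here: 18.8 kcal/mol by the sum, 18.0 kcal/mol by the calculation: 0.8 kcal/mol apart, inside the margin.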